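There is one bond to make and one to break, and both can be read off the drawn reaction `[H]/N=[N:2]\N(N)[C:4](=C)[CH:1](C)C>>C=[C-:4][N+](=[NH2+])[N:2]([NH-])[CH:1](C)C`. C1-N2 forms and C1-C4 breaks. C1 is the carbon with two methyl groups. In the reactant it is bonded to C4, which also carries a methylene end and a nitrogen. In the product it is bonded to N2, which keeps both of its nitrogen neighbours, and C4 is left with its methylene end and its nitrogen. The reactant is drawn with no formal charges, the product with four, one of them a negative charge on C4.

The saddle point of this shift and the minima on both sides were optimised at B3LYP-D3(BJ)/def2-SVP in the gas phase. Single points at B3LYP/def2-SVP and then at M06-2X/def2-TZVP were taken on those structures. A synthetic chemist meets a barrier in a paper with a level attached, so three questions come up here. How high is the saddle point? What does each of the other levels give for it? How far does each of those numbers stand from the one at the geometry's own level?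

Unless something else is named, an energy here is an electronic energy at B3LYP-D3(BJ)/def2-SVP in the gas phase, and a barrier is counted from the minimum at the reactant end of the path. The climb to the saddle point comes out as a barrier of 93.6 kcal/mol in electronic energy above the minimum at the reactant end of the path at B3LYP-D3(BJ)/def2-SVP in the gas phase. The first single point gives a barrier of 93.1 kcal/mol in electronic energy above the minimum at the reactant end of the path at B3LYP/def2-SVP//B3LYP-D3(BJ)/def2-SVP in the gas phase. The second single point gives a barrier of 99.9 kcal/mol in electronic energy above the minimum at the reactant end of the path at M06-2X/def2-TZVP//B3LYP-D3(BJ)/def2-SVP in the gas phase.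

Now the far end of the path, where the new bond stands. The calculation finds a reaction energy of 63.1 kcal/mol in electronic energy between the minima at the two ends of the path at B3LYP-D3(BJ)/def2-SVP in the gas phase. The first single point gives a reaction energy of 62.5 kcal/mol in electronic energy between the minima at the two ends of the path at B3LYP/def2-SVP//B3LYP-D3(BJ)/def2-SVP in the gas phase. The second single point gives a reaction energy of 65.9 kcal/mol in electronic energy between the minima at the two ends of the path at M06-2X/def2-TZVP//B3LYP-D3(BJ)/def2-SVP in the gas phase.

Back to the saddle point, and to the distance between the levels. Taking the first single point, set against B3LYP-D3(BJ)/def2-SVP, B3LYP/def2-SVP//B3LYP-D3(BJ)/def2-SVP moves the barrier, counted from the minimum at the reactant end of the path, by 0.5 kcal/mol, which counts as about the same, both in electronic energy in the gas phase. Turning to the second single point, set against B3LYP-D3(BJ)/def2-SVP, M06-2X/def2-TZVP//B3LYP-D3(BJ)/def2-SVP raises the barrier, counted from the minimum at the reactant end of the path, by 6.3 kcal/mol, both in electronic energy in the gas phase.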